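Which bonds between the labelled atoms change in the step `C/C(C1OCCO1)=[C:4]1\[CH2:7][C:2](=O)[O:8]1>>CC(C1OCCO1)=[C:4]=[O:8].O=[C:2]=[CH2:7]`, what does each product molecule carry, and what is the height of the barrier? The step drawn here, read from left to right, is a [2+2] cycloreversion of a 4-alkylidene beta-lactone to two ketenes.

C4 carries the substituent of the reactant: it is joined by a double bond to a carbon outside the lactone ring, and that carbon bears a methyl group and a dioxolane ring. The dioxolane is a five-membered ring with two oxygens, attached through the carbon that lies between those two oxygens. C7 is a methylene group with two hydrogens and no other substituent, and it stands between C4 and C2. C2 is the carbonyl carbon of the lactone, with its oxygen outside the ring, and it is also bonded to the ring oxygen O8. O8 is bonded to C4 as well.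

The lactone ring as drawn has four members. Going round it one meets C4, C7, C2 and O8.

Two ring bonds break, and they share no atom: C7-C4 breaks and C2-O8 breaks. The other two ring bonds stay and change their order: C7-C2 rises to a double bond, and O8-C4 rises to a double bond. No bond of the methyl group or of the dioxolane ring changes in the drawn step.

In `CC(C1OCCO1)=[C:4]=[O:8]`, C4 is now the middle carbon of a ketene, doubly bonded to O8 and to the carbon with the methyl group and the dioxolane ring. In `O=[C:2]=[CH2:7]`, C2 is the middle carbon of the other ketene, doubly bonded to its carbonyl oxygen and to C7, which bears its two hydrogens.

Both barriers count from the reactant at its lowest located minimum, at B3LYP-D3(BJ)/def2-SVP in the gas phase, with geometries and harmonic frequencies of that level; in this class one molecule passes through the saddle point. The energy that vibrations keep at absolute zero, the zero-point energy, differs between starting point and saddle point: that difference is added. The barrier goes from 49.5 kcal/mol in electronic energy to 46.5 kcal/mol with zero-point energy: by -3.0 kcal/mol. In the 55 reactions counted for this class the median correction is -2.8 kcal/mol, four in five from -3.1 kcal/mol to -2.6 kcal/mol. Among these reactions a correction of -2.8 kcal/mol brought the electronic barrier to the one with zero-point energy, within a margin of 0.3 kcal/mol, in at least four cases in five. Here: 46.7 kcal/mol with the median correction, 46.5 kcal/mol by the calculation: 0.2 kcal/mol apart, inside the margin.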